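Question: for the ring expansion `[H]/[N:9]=[CH:1]/[C:5]1(C)C(O)N[C:2]1=O>>C[C:5]1=[CH:1][NH:9][C:2](=O)NC1O`, how far does the computed barrier differ from level to level when the geometries are kept?

The bonds change in a ring of four atoms at the saddle point, made up of N9, C1, C5 and C2. In the reactant `[H]/[N:9]=[CH:1]/[C:5]1(C)C(O)N[C:2]1=O` the imine nitrogen N9 is doubly bonded to C1, and C1 hangs on C5. C5 carries a methyl group and belongs to a four-membered lactam, where it is bonded to the carbonyl carbon C2. In the product `C[C:5]1=[CH:1][NH:9][C:2](=O)NC1O` the carbonyl carbon has changed its partner. N9-C2 forms and C2-C5 breaks. N9-C1 drops to a single bond, and C5-C1 rises to a double bond. The acyl carbon thus moves from carbon to nitrogen, N9 and C1 are taken into the ring, and the drawn product has a six-membered ring in which C2 stands between two nitrogen atoms.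

The saddle point and the minima on both sides were optimised at B3LYP-D3(BJ)/def2-SVP in the gas phase. Every other level is a single point on those structures. How high is the climb for this migration, and what does each of the other levels do to it? One convention comes before any energy: unless something else is named, an energy here is an electronic energy at B3LYP-D3(BJ)/def2-SVP in the gas phase, and a barrier is counted from the minimum at the reactant end of the path.

The shifts are taken with the levels in the order of their names, beginning with the one that shares the basis set of the geometry's own level. Set against B3LYP-D3(BJ)/def2-SVP, B3LYP/def2-SVP//B3LYP-D3(BJ)/def2-SVP moves the barrier, counted from the minimum at the reactant end of the path, by 0.3 kcal/mol, which counts as about the same, both in electronic energy in the gas phase. Next comes the first of the two levels with the other basis set. Set against B3LYP-D3(BJ)/def2-SVP, M06-2X/def2-TZVP//B3LYP-D3(BJ)/def2-SVP raises the barrier, counted from the minimum at the reactant end of the path, by 4.9 kcal/mol, both in electronic energy in the gas phase. The remaining level is treated the same way. Set against B3LYP-D3(BJ)/def2-SVP, ωB97M-V/def2-TZVP//B3LYP-D3(BJ)/def2-SVP raises the barrier, counted from the minimum at the reactant end of the path, by 4.7 kcal/mol, both in electronic energy in the gas phase.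

Now the barriers themselves, in the same order. For the acyl migration from C5 to N9, with the saddle point and the minima on both sides kept as optimised at B3LYP-D3(BJ)/def2-SVP, the barrier in electronic energy above the minimum at the reactant end of the path in the gas phase comes to 49.7 kcal/mol at B3LYP-D3(BJ)/def2-SVP, 50.0 kcal/mol at B3LYP/def2-SVP, 54.6 kcal/mol at M06-2X/def2-TZVP and 54.4 kcal/mol at ωB97M-V/def2-TZVP.

What does the step release between its two minima? The geometry's own level yields a reaction energy of -32.7 kcal/mol in electronic energy between the minima at the two ends of the path at B3LYP-D3(BJ)/def2-SVP in the gas phase. The first single point has a reaction energy of -32.8 kcal/mol in electronic energy between the minima at the two ends of the path at B3LYP/def2-SVP//B3LYP-D3(BJ)/def2-SVP in the gas phase. The second comes out as a reaction energy of -31.4 kcal/mol in electronic energy between the minima at the two ends of the path at M06-2X/def2-TZVP//B3LYP-D3(BJ)/def2-SVP in the gas phase. The third leaves a reaction energy of -28.8 kcal/mol in electronic energy between the minima at the two ends of the path at ωB97M-V/def2-TZVP//B3LYP-D3(BJ)/def2-SVP in the gas phase.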